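`C[Si](C)(C)[C:8]1=[CH:7][C@H:11]2[CH:1]=[CH:3][C@@H:6]1[CH2:4][CH2:9]2`

Note to self, read the drawing first. The trimethylsilyl group sits on C8, which is double-bonded to C7 and singly bonded to the bridgehead C6. C7 connects to the other bridgehead, C11. Two bridges also span C6 and C11: the saturated pair C4-C9 and the alkene C3-C1.

Reaction as drawn: `C[Si](C)(C)[C:8]1=[CH:7][C@H:11]2[CH:1]=[CH:3][C@@H:6]1[CH2:4][CH2:9]2>>C[Si](C)(C)[c:8]1[cH:7][cH:11][cH:1][cH:3][cH:6]1.[CH2:4]=[CH2:9]`.

As drawn, from left to right, this step is a retro-Diels-Alder loss of an alkene from a bicyclooctadiene to an arene.

Reading the arrow, C11-C9 and C6-C4 break, C4-C9 rises to a double bond and goes off as ethylene, and the silyl group stays on C8 in the new ring.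

From the structures alone, the forecaster reasoned that two isolated ring alkenes would turn into an arene. The forecaster expected that gain plus the new pi bonds to outweigh the two broken sigma bonds, and it expected a strongly downhill step. The forecaster thought the saddle point would already enjoy part of the stabilization of the forming ring. It reasoned that the silyl group on C8 would hardly touch the energetics. The departing ethylene should bring no extra stabilization to the barrier.

Now for the height of the climb. Convention first: unless something else is named, an energy here is an electronic energy at ωB97M-V/def2-TZVP on geometries from B3LYP-D3(BJ)/def2-SVP in the gas phase, and a barrier is counted from the reactant at its lowest located minimum. The calculation gives a barrier of 36.1 kcal/mol in electronic energy above the reactant at its lowest located minimum at ωB97M-V/def2-TZVP//B3LYP-D3(BJ)/def2-SVP in the gas phase for this saddle point. On the climb itself, the blind forecast of 37.0 kcal/mol for the barrier in electronic energy above the reactant at its lowest located minimum at ωB97M-V/def2-TZVP//B3LYP-D3(BJ)/def2-SVP in the gas phase came out 0.9 kcal/mol too high, which counts as a hit.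

Next question: what happens to this number when the method changes?

Keeping the structures of the saddle point and of the minima on both sides as B3LYP-D3(BJ)/def2-SVP gave them, the barrier in electronic energy above the reactant at its lowest located minimum in the gas phase is 29.7 kcal/mol at B3LYP-D3(BJ)/def2-SVP, 29.6 kcal/mol at B3LYP-D3(BJ)/6-31G(d), 35.4 kcal/mol at M06-2X/6-31G(d) and 36.1 kcal/mol at ωB97M-V/def2-TZVP. For the first comparison, in electronic energy in the gas phase, the change from B3LYP-D3(BJ)/def2-SVP to B3LYP-D3(BJ)/6-31G(d)//B3LYP-D3(BJ)/def2-SVP moves the barrier, counted from the reactant at its lowest located minimum, by 0.0 kcal/mol, which counts as about the same. For the second, in electronic energy in the gas phase, the change from B3LYP-D3(BJ)/def2-SVP to M06-2X/6-31G(d)//B3LYP-D3(BJ)/def2-SVP raises the barrier, counted from the reactant at its lowest located minimum, by 5.7 kcal/mol.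

Continuum media come last, four of them. Going from the gas phase to a conductor-like polarizable continuum model of acetonitrile at B3LYP-D3(BJ)/def2-SVP, in electronic energy, moves the barrier, counted from the reactant at its lowest located minimum, by 0.5 kcal/mol, which counts as about the same. Next, going from the gas phase to the SMD (solvation model based on density) continuum model of acetonitrile at B3LYP-D3(BJ)/def2-SVP, in electronic energy, moves the barrier, counted from the reactant at its lowest located minimum, by 0.1 kcal/mol, which counts as about the same. Then, going from the gas phase to a conductor-like polarizable continuum model of toluene at B3LYP-D3(BJ)/def2-SVP, in electronic energy, moves the barrier, counted from the reactant at its lowest located minimum, by 0.3 kcal/mol, which counts as about the same. Finally, going from the gas phase to the SMD (solvation model based on density) continuum model of toluene at B3LYP-D3(BJ)/def2-SVP, in electronic energy, moves the barrier, counted from the reactant at its lowest located minimum, by 0.5 kcal/mol, which counts as about the same.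

Now, where the step leads. The path closes with a reaction energy of 0.8 kcal/mol in electronic energy between the minima at the two ends of the path at ωB97M-V/def2-TZVP//B3LYP-D3(BJ)/def2-SVP in the gas phase. Its counterpart is a reaction energy of -4.0 kcal/mol in electronic energy between the minima at the two ends of the path at B3LYP-D3(BJ)/def2-SVP in the gas phase. The balance comes to a reaction energy of 3.2 kcal/mol in electronic energy between the separate, relaxed molecules of the two sides at ωB97M-V/def2-TZVP//B3LYP-D3(BJ)/def2-SVP in the gas phase. The blind forecast of -33.0 kcal/mol for the reaction energy in electronic energy between the separate, relaxed molecules of the two sides at ωB97M-V/def2-TZVP//B3LYP-D3(BJ)/def2-SVP in the gas phase came out 36.2 kcal/mol too low.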